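Start with the groups at the reacting atoms, and you can read them straight off this drawing: `C[SiH:1](C)[O:9]/[CH:3]=[CH:2]\[C:7](c1cccc(Cl)c1)=[O:6]>>C[SiH:1](C)[O:6]/[C:7](c1cccc(Cl)c1)=[CH:2]\[CH:3]=[O:9]`. As drawn, from left to right, this step is a 1,5-shift of a silyl group between the two oxygens of a silyl enol ether of a 1,3-dicarbonyl compound. What sits on the silicon? Si1 carries two methyl groups and one hydrogen, and in the reactant its fourth bond runs to O9. What lies beyond that oxygen? O9 is bound to C3, a carbon with one hydrogen, and C3 is double-bonded to C2, which also has one hydrogen. C2 is joined to C7, the carbonyl carbon of an aryl ketone: C7 is double-bonded to O6 and carries a phenyl ring with a chlorine meta to C7. How many atoms make up the chain between the silicon's old partner and its new one? Count them with both ends included: O9, C3, C2, C7, O6, five atoms. Neither species carries a formal charge, and the two are isomers. Which bonds change? O6-Si1 forms and O9-Si1 breaks: Si1 passes from O9 to O6. O6-C7 drops to a single bond, and C7-C2 rises to a double bond. C2-C3 drops to a single bond, and C3-O9 rises to a double bond. What do you have in the product? C3 is the carbon of an aldehyde group, and O6 is the silyl ether oxygen on the alkene carbon C7. A barrier is counted from the reactant at its lowest located minimum; no structure was relaxed in a solvent model: each such model acts on the gas-phase geometries as they are; the barriers told here are electronic energies, all at B3LYP-D3(BJ)/def2-SVP. From a conductor-like polarizable continuum model of acetonitrile to the SMD (solvation model based on density) continuum model of acetonitrile this step's barrier goes from 7.1 kcal/mol to 6.8 kcal/mol: a change of -0.3 kcal/mol. With 171 steps of this class counted, the same change of model shifts the barrier by -0.2 kcal/mol in the median, and by -0.3 kcal/mol to -0.2 kcal/mol in eight of ten; this step belongs to those counted and lies at the lower edge of that span. For a further step that belongs to this class, take 0.2 kcal/mol off its barrier in the conductor-like model of acetonitrile to estimate the one in the SMD model of acetonitrile, in most cases within 0.1 kcal/mol, the farthest that the span runs from its median; such a margin leaves each model's own error aside. For the step at hand, 7.1 kcal/mol less 0.2 kcal/mol gives 6.9 kcal/mol; computed in the SMD model of acetonitrile, the barrier is 6.8 kcal/mol, a distance of 0.1 kcal/mol, inside the margin; without the 0.2 kcal/mol of the rule the gap is 0.3 kcal/mol.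

How often such an estimate holds was counted on some computed cases of the class; for further cases it may hold less often.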